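Three bonds have to be made and two broken in `CO/[CH:5]=[CH:7]/C.C[C:4](=[O:9])[O:10][OH:3]>>CO[C@H:5]1[C@H:7](C)[O:3]1.C[C:4]([OH:9])=[O:10]`: C7-O3, C5-O3 and H3-O9 form, while O3-H3 and O3-O10 break. Read the two sides and you can trace each atom. Where does O3 go? It starts between H3 and O10 and ends up bridging C5 and C7, in a three-membered ring with those two carbons. And H3? It starts on O3 and ends on O9. What about the bonds between the heavy atoms that stay joined? C7-C5 drops to a single bond, C4-O9 drops to a single bond, and O10-C4 rises to a double bond. The step drawn here, read from left to right, is an epoxidation of an alkene by a peracid (the Prilezhaev reaction).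

Where does the geometry come from? The saddle point and the minima on both sides were optimised at B3LYP-D3(BJ)/def2-SVP in the gas phase. Every other level you meet here is a single point on those geometries. That leaves you some open questions. How high is the barrier at each level? How many kilocalories lie between one level and the next?

Before any energy, one convention: unless something else is named, an energy here is an electronic energy at B3LYP-D3(BJ)/def2-SVP in the gas phase, and a barrier is counted from the separated molecules. We take the shifts first, for three other levels. What does the first of them do to the barrier? Set against B3LYP-D3(BJ)/def2-SVP, B3LYP/6-31G(d)//B3LYP-D3(BJ)/def2-SVP raises the barrier, counted from the separated molecules, by 3.2 kcal/mol, both in electronic energy in the gas phase. And the second, which has the same basis set as the first? Set against B3LYP-D3(BJ)/def2-SVP, B3LYP-D3(BJ)/6-31G(d)//B3LYP-D3(BJ)/def2-SVP lowers the barrier, counted from the separated molecules, by 1.2 kcal/mol, both in electronic energy in the gas phase. The third swaps both functional and basis set, so what then? Set against B3LYP-D3(BJ)/def2-SVP, PBE0-D3(BJ)/def2-TZVP//B3LYP-D3(BJ)/def2-SVP raises the barrier, counted from the separated molecules, by 5.8 kcal/mol, both in electronic energy in the gas phase.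

Now you can ask for the barriers themselves. Start from the reference: the calculation gives a barrier of 6.9 kcal/mol in electronic energy above the separated molecules at B3LYP-D3(BJ)/def2-SVP in the gas phase. The first single point puts the step at a barrier of 10.1 kcal/mol in electronic energy above the separated molecules at B3LYP/6-31G(d)//B3LYP-D3(BJ)/def2-SVP in the gas phase. The second yields a barrier of 5.7 kcal/mol in electronic energy above the separated molecules at B3LYP-D3(BJ)/6-31G(d)//B3LYP-D3(BJ)/def2-SVP in the gas phase. For the third, you get a barrier of 12.7 kcal/mol in electronic energy above the separated molecules at PBE0-D3(BJ)/def2-TZVP//B3LYP-D3(BJ)/def2-SVP in the gas phase.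

What about the far end of the step, with the two products apart? The reference carries a reaction energy in electronic energy between the separate, relaxed molecules of the two sides at B3LYP-D3(BJ)/def2-SVP in the gas phase that comes to -50.4 kcal/mol. The first single point shows a reaction energy in electronic energy between the separate, relaxed molecules of the two sides at B3LYP/6-31G(d)//B3LYP-D3(BJ)/def2-SVP in the gas phase that comes to -49.4 kcal/mol. The second brings a reaction energy in electronic energy between the separate, relaxed molecules of the two sides at B3LYP-D3(BJ)/6-31G(d)//B3LYP-D3(BJ)/def2-SVP in the gas phase that comes to -48.9 kcal/mol. The third, finally, has a reaction energy in electronic energy between the separate, relaxed molecules of the two sides at PBE0-D3(BJ)/def2-TZVP//B3LYP-D3(BJ)/def2-SVP in the gas phase that comes to -53.2 kcal/mol.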